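What sits on and next to the reacting atoms? The reaction as drawn is `C[C:2]#[N+:3][CH-:9][C:5](OC(F)(F)F)=[CH2:4]>>C[C:2]1=[N:3][CH:9]=[C:5](OC(F)(F)F)[CH2:4]1`.

The step drawn here, read from left to right, is a 1,5-electrocyclisation of a C-vinyl nitrile ylide.

Which atoms take part, and what does each carry? The reactant `[CH2:4]=[C:5]([CH-:9][N+:3]#[C:2]C)OC(F)(F)F` has no ring: the reacting atoms run in one open chain, C2, N3, C9, C5, C4. C2 stands at one end of this chain and carries a methyl group and no hydrogen. N3 has C2 and C9 as its two neighbours and bears the formal positive charge. C9 carries one hydrogen and bears the formal negative charge. C5 has no hydrogen; it carries the trifluoromethoxy group, joined through oxygen. C4 is the methylene end of the chain, with two hydrogens.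

How are these atoms joined in the reactant? C2-N3 is drawn as a triple bond, N3-C9 and C9-C5 as single bonds, and C5-C4 as a double bond. The vinyl unit is C5 and C4, and it stands on C9. C2 and C4, the two ends of the chain, share no bond.

Which bonds change? One bond forms and none breaks. C2-C4 is the new bond, between the carbon of the former triple bond and the methylene end. C2-N3 drops to a double bond. C5-C4 drops to a single bond. C9-C5 rises to a double bond. No bond inside the methyl group or the trifluoromethoxy group is among the changes.

What is new in the product? The product `C[C:2]1=[N:3][CH:9]=[C:5](OC(F)(F)F)[CH2:4]1` holds a five-membered ring of four carbons and one nitrogen, and both formal charges are gone. C2 now bears the methyl group, its double bond to nitrogen and its new bond to the methylene carbon, while C5 keeps the trifluoromethoxy group on its new double bond.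

In this class one molecule passes through the saddle point; level, geometries and harmonic frequencies: B3LYP-D3(BJ)/def2-SVP; an ideal gas, 298.15 K, 1 atm; barriers count from the reactant at its lowest located minimum.

From electronic to Gibbs free energy a barrier adds three changes: zero-point energy, thermal enthalpy, and entropy times minus the temperature.

The barrier goes from 14.0 kcal/mol in electronic energy to 16.7 kcal/mol in free energy: by +2.7 kcal/mol.

The entropy term alone comes to +3.6 kcal/mol: a single molecule keeps its translation and nearly all its rotation on the way to the saddle point.

66 reactions counted for the class: a median correction of +0.7 kcal/mol, four in five between -0.2 kcal/mol and +1.0 kcal/mol; here it lies over that range.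

Among these reactions a correction of +0.7 kcal/mol brought the electronic barrier to the one in free energy, within a margin of 0.9 kcal/mol, in at least four cases in five.

Here: 14.0 kcal/mol plus 0.7 kcal/mol makes 14.7 kcal/mol, against 16.7 kcal/mol computed: 2.0 kcal/mol apart, outside the margin.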